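What sits on the reacting atoms, as drawn? The reaction is `COc1cccc(/[CH:9]=[CH:4]/[CH2:1][B:7](F)F)c1>>COc1cccc([C@H:9]([CH:4]=[CH2:1])[B:7](F)F)c1`. On the left, B7 carries two fluorines and is bonded to the methylene carbon C1. C1 is bonded to C4, and C4 is double-bonded to C9, which carries a hydrogen and the methoxy-bearing phenyl ring. On the right, B7 sits on C9, and C1 is the methylene end of a terminal alkene. Comparing the two drawings: B7-C9 forms and B7-C1 breaks, while C1-C4 rises to a double bond and C4-C9 drops to a single bond.

The step drawn here, read from left to right, is a 1,3-borotropic shift of an allylboron compound.

What could be inferred from the structures alone? The forecaster pictured boron bridging C1 and C9 through its empty p orbital. It reasoned that fluorine lone pairs would donate into that orbital and make it less available for bridging. The forecaster expected this to raise the barrier. The aryl ring on C9 was expected to help somewhat by stabilising partial charge developing at C9. For the two ends of the step, the forecaster reasoned that the reactant would benefit from conjugation between alkene and ring and from its internally disubstituted alkene. The product would give up that conjugation and end with a terminal alkene. Donation from the ring into the boron p orbital was expected to compensate only in part, but the forecaster was mistaken to count on it, since in the product the saturated C9 keeps the ring out of conjugation with boron. The forecaster concluded that the step should be mildly uphill.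

What does "the barrier" refer to here? First the convention: what follows is electronic energy at ωB97M-V/def2-TZVP on geometries from B3LYP-D3(BJ)/def2-SVP in the gas phase wherever nothing else is named, with each barrier counted from the reactant at its lowest located minimum. The calculation places the saddle point at a 31.9 kcal/mol barrier in electronic energy above the reactant at its lowest located minimum at ωB97M-V/def2-TZVP//B3LYP-D3(BJ)/def2-SVP in the gas phase. For the height of this climb, the blind forecast of 28.0 kcal/mol for the barrier in electronic energy above the reactant at its lowest located minimum at ωB97M-V/def2-TZVP//B3LYP-D3(BJ)/def2-SVP in the gas phase came out 3.9 kcal/mol too low.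

Does vibration alter that height? With zero-point energy, the saddle point stands at a 31.4 kcal/mol barrier in electronic energy with zero-point energy above the reactant at its lowest located minimum at ωB97M-V/def2-TZVP//B3LYP-D3(BJ)/def2-SVP in the gas phase. Going from electronic energy to electronic energy with zero-point energy at B3LYP-D3(BJ)/def2-SVP in the gas phase moves the barrier, counted from the reactant at its lowest located minimum, by 0.5 kcal/mol, which counts as about the same. What of thermal terms? Enthalpy brings a 30.7 kcal/mol barrier in enthalpy above the reactant at its lowest located minimum at ωB97M-V/def2-TZVP//B3LYP-D3(BJ)/def2-SVP in the gas phase. For free energy, the answer is a 34.1 kcal/mol barrier in free energy (harmonic, 1 atm) above the reactant at its lowest located minimum at ωB97M-V/def2-TZVP//B3LYP-D3(BJ)/def2-SVP in the gas phase. Going from electronic energy to free energy (harmonic, 1 atm) at B3LYP-D3(BJ)/def2-SVP in the gas phase raises the barrier, counted from the reactant at its lowest located minimum, by 2.2 kcal/mol. How much rests on the handling of low modes? That treatment yields a 32.8 kcal/mol barrier in free energy (low modes after Grimme, 1 atm) above the reactant at its lowest located minimum at ωB97M-V/def2-TZVP//B3LYP-D3(BJ)/def2-SVP in the gas phase.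

One reference remains to be questioned. The standard state of a free energy for dissolved species is the reference concentration, on the molar scale, at which every species is counted. The harmonic treatment on that scale gives a 34.1 kcal/mol barrier in free energy (harmonic, 1 M) above the reactant at its lowest located minimum at ωB97M-V/def2-TZVP//B3LYP-D3(BJ)/def2-SVP in the gas phase. Its low-mode counterpart is a 32.8 kcal/mol barrier in free energy (low modes after Grimme, 1 M) above the reactant at its lowest located minimum at ωB97M-V/def2-TZVP//B3LYP-D3(BJ)/def2-SVP in the gas phase.

Where does the step lead? The path ends with a reaction energy in electronic energy between the minima at the two ends of the path at ωB97M-V/def2-TZVP//B3LYP-D3(BJ)/def2-SVP in the gas phase that comes to 4.6 kcal/mol. The geometry method has a reaction energy in electronic energy between the minima at the two ends of the path at B3LYP-D3(BJ)/def2-SVP in the gas phase that comes to 6.1 kcal/mol. Another count has a reaction energy in electronic energy between the separate, relaxed molecules of the two sides at ωB97M-V/def2-TZVP//B3LYP-D3(BJ)/def2-SVP in the gas phase that comes to 5.0 kcal/mol. The blind forecast of 3.0 kcal/mol for the reaction energy in electronic energy between the separate, relaxed molecules of the two sides at ωB97M-V/def2-TZVP//B3LYP-D3(BJ)/def2-SVP in the gas phase came out 2.0 kcal/mol too low, which counts as a hit.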